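How far along its path does the saddle point of this step lie, how does that go with the reaction energy, inside the class and from class to class, and does this step go with its class?

Read off the structures as drawn, `COC(=O)[C@]1(OC(C)=O)C[C@@H:4]2[CH:2]=[N:9][C@@:5]1(C)[N:6]=[N:8]2>>COC(=O)[C@]1(OC(C)=O)C[CH:4]=[CH:2][N:9]=[C:5]1C.[N:8]#[N:6]`, C5 bears a methyl group and is bonded to an unlabelled quaternary carbon, which carries a methyl ester group and an acetoxy group. C4 bears one hydrogen and a methylene group, and that methylene group is bonded to the same quaternary carbon. C2 bears one hydrogen, while N9, N6 and N8 bear no group at all. The ester and acetoxy groups therefore sit on neither C4 nor C5: their carbon is one bond from C5 and two bonds from C4.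

The step drawn here, read from left to right, is a retro-Diels-Alder loss of dinitrogen from the bicyclic adduct of an azine and an alkene.

The reactant `COC(=O)[C@]1(OC(C)=O)C[C@@H:4]2[CH:2]=[N:9][C@@:5]1(C)[N:6]=[N:8]2` is a bicycle with C4 and C5 as its bridgeheads. Three bridges of two atoms each join them. One bridge is N6 and N8, joined by a double bond. A second is C2 and N9, also joined by a double bond. The third is the methylene group and the quaternary carbon, joined by a single bond. Each pair of bridges closes a six-membered ring.

Two bonds break in this step, C5-N6 and N8-C4, and these are the two bonds that hold the nitrogen bridge to the bridgeheads. No new bond joins atoms that were apart in the reactant. What changes elsewhere is the pattern of double bonds. N6-N8 goes from a double bond to a triple bond and departs as dinitrogen, `N#N`. C5-N9 rises to a double bond. C4-C2 rises to a double bond. C2-N9 drops to a single bond.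

The organic product `COC(=O)[C@]1(OC(C)=O)C[CH:4]=[CH:2][N:9]=[C:5]1C` has one six-membered ring. In it, C4 and C5 are doubly bonded carbons, where the reactant has them as stereocentres. C5 still bears its methyl group, and the quaternary carbon still bears the ester and acetoxy groups.

Energies are electronic, at B3LYP-D3(BJ)/def2-SVP in the gas phase, counted from the minimum at the reactant end of the path; how far a bond has come means the share made of its change in Wiberg bond order between the path's two ends. This step's barrier is 6.3 kcal/mol and its reaction energy -34.2 kcal/mol. At the saddle point C5-N6 measures 1.82 Å (bond order 0.57) and N8-C4 measures 1.82 Å (bond order 0.59). 37%: so far, on the mean, the two breaking bonds have come at the saddle point; over 376 steps of the class, computed alike, the median is 39%, and the middle eight tenths run from 36% to 42%: this step lies at the lower edge of that span, within a point of its end. Of these steps the half with a reaction energy of -35.3 kcal/mol or under has its saddle points at a median of 38%, the other half at 39%: within a point of each other: in this class the two halves do not part; this step is of the less downhill half. The 167 classes computed alike, cut in three by their median reaction energies: in the most downhill third (-107.9 kcal/mol to -35.0 kcal/mol) the classes' saddle points lie at a median of 26%, in the middle third at 39%, in the third at the uphill end (-7.8 kcal/mol to +38.4 kcal/mol) at 51%; this step's class, at -35.3 kcal/mol, is of the first third; for related steps textbooks know this direction, the more downhill the earlier the saddle point, as the Hammond postulate. A next step of this step's class has 3 points to allow for around the class's median: eight of ten or more of its steps keep within that.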